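Drawn as `[H]/N=[CH:2]\[C:5](=C)[CH:6]=O>>C=[C:5]=[C:2]=N.O=[CH2:6]`, the starting molecule `[H]/N=[CH:2]\[C:5](=C)[CH:6]=O` has an imine group and an aldehyde group, both joined to one central carbon, C5, which also bears a doubly bonded methylene end. The class of this step gathers steps that start from one molecule, drawn from two public data sets and recomputed at one level, in each of which, as here, a carbon-hydrogen bond forms, a carbon-carbon bond breaks, a carbon-hydrogen bond breaks and a carbon-carbon single bond becomes a double bond. The class takes in which changing bonds share an atom and leaves out all else in a structure; in size the members go up to 10 non-hydrogen atoms.

The imine carbon C2 bears H2 and is doubly bonded to a nitrogen that carries its own hydrogen. The aldehyde carbon C6 bears the oxygen and one further hydrogen. C5 is bonded to both of them and carries no hydrogen. One molecule goes in and two come out. H2 changes partner: C2-H2 breaks and C6-H2 forms. C5-C6 breaks, and that separates the aldehyde carbon from the rest of the skeleton. C5-C2 rises to a double bond. At the saddle point the reacting atoms C2, C5, C6 and H2 form a ring of four atoms. New in the product `C=[C:5]=[C:2]=N` is the double bond between C5 and C2, which completes an unbranched chain of three carbons and a nitrogen with three double bonds in a row; C5 and C2 each bear only their two double bonds. The other product, formaldehyde `[CH2:6]=O`, has C6 bearing the former H2 beside its own hydrogen and its oxygen.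

In this class one molecule passes through the saddle point; its barriers here are measured from the minimum at the reactant end of the path, at B3LYP-D3(BJ)/def2-SVP, gas phase, on that level's own geometries and harmonic frequencies. At absolute zero the vibrations still hold energy, the zero-point energy; its change up to the saddle point corrects the electronic barrier. With zero-point energy the barrier of this step reads 76.2 kcal/mol, in electronic energy 81.4 kcal/mol: they differ by the correction, -5.2 kcal/mol. Four in five of 270 counted steps of the class show a correction from -5.7 kcal/mol to -2.9 kcal/mol, median -3.7 kcal/mol; this step's correction lies inside that range. With only the electronic barrier of a further step in hand: take off 3.7 kcal/mol, keep 2.0 kcal/mol as margin; at least four of five counted steps lay inside. Here: 81.4 kcal/mol less 3.7 kcal/mol leaves 77.7 kcal/mol, against 76.2 kcal/mol computed: 1.5 kcal/mol apart, inside the margin.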